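In `C[O:5][C:8][CH2:4]c1cccc(C(F)(F)F)c1>>C[O:5]/[CH:8]=[CH:4]\c1cccc(C(F)(F)F)c1`, a methoxy group sits on the reacting carbon C8 and an aryl ring on the reacting carbon C4. As drawn, from left to right, this step is a 1,2-shift of hydrogen in a singlet carbene. The reactant is a carbene: C8 is bound to two atoms, O5 of the methoxy group and C4, and carries no hydrogen. Its neighbour C4 is a methylene carbon, bearing H4, one further hydrogen and the aryl ring. That ring is a benzene ring with a trifluoromethyl group meta to the ring carbon attached to C4. The product is an alkene whose two carbons are C8 and C4, with the methoxy group at the C8 end and the aryl ring at the C4 end. Each of these two carbons bears one hydrogen as drawn. H4 passes from C4 to C8: H4-C8 is the new bond on the product side, and the H4-C4 bond is gone. C4-C8, drawn single in the carbene, rises to a double bond. In the product, C8 has three partners, namely O5, C4 and the former H4, and C4 has three as well, namely C8, the ring and its remaining hydrogen.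

The energies are electronic, in the gas phase; by reaction energy is meant the difference between the reactant and the product, each at its lowest located minimum; one set of geometries, optimised at B3LYP-D3(BJ)/def2-SVP, serves both levels. From B3LYP-D3(BJ)/def2-SVP to ωB97M-V/def2-TZVP this step's reaction energy goes from -55.4 kcal/mol to -49.9 kcal/mol, a shift of +5.5 kcal/mol. For this class (117 counted steps), the shift has its median at +3.7 kcal/mol; +2.6 kcal/mol to +5.4 kcal/mol holds eight of ten; this step, one of those counted, lies over that span. With a further step of this class in hand, add 3.7 kcal/mol to its reaction energy at B3LYP-D3(BJ)/def2-SVP to estimate the one at ωB97M-V/def2-TZVP, with a margin of 1.7 kcal/mol, that span's farthest reach from its median; such a margin covers the move from one level to the other and says nothing of the error left at the second. Worked on this step, -55.4 kcal/mol plus 3.7 kcal/mol makes -51.7 kcal/mol; the value computed at ωB97M-V/def2-TZVP is -49.9 kcal/mol, 1.8 kcal/mol away, outside the margin.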